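The bonds to be made and broken in `Cl[B-:2](Cl)([CH2:1][CH:9]=[CH2:3])[N+:7](C1CCC1)=[CH2:8]>>Cl[B:2](Cl)[N:7](C1CCC1)[CH2:8][CH2:3][CH:9]=[CH2:1]` are C3-C8, which forms, and C1-B2, which breaks. The step drawn here, read from left to right, is a transfer of the allyl group from boron to the imine carbon within the adduct of an allylborane with an imine, over a ring of six, giving an aminoborane. In the reactant, B2 is a four-coordinate boron bearing two chlorine atoms, the methylene carbon C1 of the allyl group, and N7, and it carries the formal negative charge. N7 carries the formal positive charge; besides B2 it bears a cyclobutyl group, joined through one carbon of that four-membered ring, and a double bond to the methylene carbon C8. Along the allyl group, C1 is singly bonded to the methine carbon C9, and C9 is doubly bonded to the methylene end C3. At the saddle point the reacting atoms form a ring of six, a boat. On the way to the product, C3-C9 drops to a single bond, C9-C1 rises to a double bond, and N7-C8 drops to a single bond. New in the product is an open chain running from N7 through C8, C3 and C9 to a methylene end at C1, with three-coordinate B2 and no formal charge on B2 or N7. Both barriers are electronic energies in the gas phase, counted from the reactant at its lowest located minimum, on geometries from B3LYP-D3(BJ)/def2-SVP. -2.0 kcal/mol: by so much this step's barrier moves from B3LYP/def2-SVP, 15.6 kcal/mol, to B3LYP-D3(BJ)/def2-SVP, 13.6 kcal/mol. In its class the 192 steps computed alike have a median move of -1.5 kcal/mol; eight of ten of those steps lie between -2.7 kcal/mol and -0.6 kcal/mol: this step lies inside that span. The barrier at B3LYP-D3(BJ)/def2-SVP of a next step computed alike is estimated by its barrier at B3LYP/def2-SVP with the class's median added, give or take 1.2 kcal/mol: eight of ten or more of the counted steps lay inside. With nothing added this step's barriers at B3LYP/def2-SVP and at B3LYP-D3(BJ)/def2-SVP lie 2.0 kcal/mol apart; the sum comes to 14.1 kcal/mol with the median, 0.5 kcal/mol away: within the allowance. The 192 steps counted include this step.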